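The (methoxycarbonyl)methyl member is drawn as `COC(=O)CC[C:2](=[O:8])[CH2:1][SiH3:5]>>COC(=O)CC[C:2]([O:8][SiH3:5])=[CH2:1]`, and the formyl member as `O=CC[C:2](=[O:8])[CH2:1][SiH3:5]>>O=CC[C:2]([O:8][SiH3:5])=[CH2:1]`. One class holds both reactions shown: taken from left to right as drawn, either one is a 1,3-shift of a silyl group from carbon to oxygen.

Both members share the same four reacting atoms, C1, C2, Si5 and O8, and the same silyl group on Si5. On the left-hand side of each reaction stands a ketone: C2 is its carbonyl carbon, O8 its carbonyl oxygen, and the methylene carbon C1 on C2 carries the silyl group. On the right-hand side stands an isomer of that ketone, an alkene with C1 as its terminal methylene carbon and with the silyl group on O8. The right-hand side has the Si5-O8 bond, which the left-hand side lacks, and the Si5-C1 bond is gone. C2-O8 drops to a single bond, and C1-C2 rises to a double bond. The one group that is changed is the (methoxycarbonyl)methyl group of the (methoxycarbonyl)methyl member, which is a formyl group in the formyl member. On each side of either reaction this group stands on a methylene carbon bonded to C2. That places it further off: the methylene carbon lies between the group and C2, and no atom of the group has a bond that changes.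

Lower means more negative or less positive, and a lower member is named only where the two differ by more than 1.0 kcal/mol; the four numbers rest on the structures optimised at B3LYP-D3(BJ)/def2-SVP, on which the harmonic frequencies are computed at the same level; what is compared throughout is the reaction energy at B3LYP-D3(BJ)/def2-SVP in the gas phase; right-hand side less left-hand side, taken between the reactant and the product, each at its lowest located minimum: that is either member's reaction energy; free energy is meant at 298.15 K, with each molecule as an ideal gas at 1 atm. Taken in electronic energy, the reaction energy is -3.9 kcal/mol in the (methoxycarbonyl)methyl member's case and -5.8 kcal/mol in the formyl member's: the formyl member is lower in reaction energy by 1.9 kcal/mol. In free energy, -2.6 kcal/mol is computed as the reaction energy of the (methoxycarbonyl)methyl member, -4.6 kcal/mol as that of the formyl member: the formyl member is lower in reaction energy by 2.0 kcal/mol. Subtracting the (methoxycarbonyl)methyl member's reaction energy from the formyl member's gives the energy of a formal exchange: the formyl member's reaction forwards, the (methoxycarbonyl)methyl member's backwards. The step from electronic energy to free energy changes the reaction energy of the (methoxycarbonyl)methyl member by +1.3 kcal/mol and that of the formyl member by +1.2 kcal/mol; the difference reads -1.9 kcal/mol in electronic energy and -2.0 kcal/mol in free energy and so changes by 0.1 kcal/mol. For this class the count runs over 196 pairs, which draw on 185 reactions: 0.6 kcal/mol is the median size of a difference's change, 0.5 kcal/mol that of a reaction energy's shift; in eight pairs out of ten the change is 1.2 kcal/mol or less; of 145 pairs with a lower member in electronic energy, that member is still the lower in free energy in 136, the other one in none, and the call is too close in 9; this pair is one of the pairs counted for the class. On a further pair from this class, the difference in electronic energy is kept as the estimate in free energy, with 1.2 kcal/mol either way covering eight cases out of ten; the lower member stays the lower in 136 of 145 pairs that can be ranked; single reaction energies are shifted no more than differences in this class: 0.5 kcal/mol against 0.6 kcal/mol in the median; whether the harmonic treatment is right in itself, these counts do not say. This pair: a change of 0.1 kcal/mol in the difference, within the 1.2 kcal/mol that covers eight pairs in ten; the ranking is the same both times: the formyl member lies lower in electronic energy and in free energy.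

How often such an estimate holds was counted on some computed cases of the class; for further cases it may hold less often.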